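An isopropylidene group and a furan ring sit next to the reacting atoms in `CC(C)=[C:2]1[O:7][C:5](=O)[C@H:1]1c1ccoc1>>CC(C)=[C:2]=[O:7].O=[C:5]=[CH:1]c1ccoc1`. The step drawn here, read from left to right, is a [2+2] cycloreversion of a 4-alkylidene beta-lactone to two ketenes. The reactant `CC(C)=[C:2]1[O:7][C:5](=O)[C@H:1]1c1ccoc1` is built on a four-membered ring whose atoms run C1, C2, O7, C5 and back to C1. C2 is an alkene carbon: it is bonded to C1 and O7 inside the ring and double-bonded, outside the ring, to a carbon that bears two methyl groups. O7 is the ring oxygen, bonded to C2 and C5. C5 is a carbonyl carbon, bonded to C1 and O7 in the ring, and its exocyclic oxygen makes C5 and O7 an ester linkage within the ring. C1 is the one saturated ring atom; it bears a hydrogen and the furan ring and is a stereocentre. The furan is attached through the ring carbon that is separated from the furan oxygen by one further carbon. Two bonds of the ring break, C1-C2 and C5-O7, and these two bonds share no atom. The remaining two ring bonds stay in place: C1-C5 rises to a double bond, and O7-C2 rises to a double bond. The ring is gone, and two molecules stand in its place. In `CC(C)=[C:2]=[O:7]`, C2 now carries O7 and the carbon with the two methyl groups, each by a double bond. In `O=[C:5]=[CH:1]c1ccoc1`, C5 bears its original oxygen and C1, each by a double bond, while C1 bears the hydrogen and the furan ring and is a stereocentre no longer. Geometries from B3LYP-D3(BJ)/def2-SVP; on them electronic energies in the gas phase, barriers from the reactant at its lowest located minimum. At B3LYP-D3(BJ)/def2-SVP this step's barrier is 52.0 kcal/mol, at B3LYP-D3(BJ)/def2-TZVP 49.1 kcal/mol: a move by -2.9 kcal/mol. Over 42 steps of the class, computed alike, that change has a median of -4.1 kcal/mol; its middle eight tenths run from -4.5 kcal/mol to -3.4 kcal/mol: this step lies over the upper end of that span. Add the class's median to a barrier at B3LYP-D3(BJ)/def2-SVP: in eight of ten or more of these steps the sum lay within 0.7 kcal/mol of the barrier at B3LYP-D3(BJ)/def2-TZVP; on a next step of the class allow for as much. For this step the sum did not come within the allowance: 47.9 kcal/mol, 1.2 kcal/mol from its barrier at B3LYP-D3(BJ)/def2-TZVP; with nothing added the two barriers lie 2.9 kcal/mol apart; this step is one of the 42 steps counted.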